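On the left of `C[C@@H:3]1[CH:5]=[C:1](c2ccc(F)cc2)[CH2:4][C:6]1=[O:9]>>C/[CH:3]=[CH:5]/[C:1](c1ccc(F)cc1)=[CH2:4].[C-:6]#[O+:9]`, a methyl group sits on C3 and a para-fluorophenyl group sits on C1.

The step drawn here, read from left to right, is a cheletropic loss of carbon monoxide from a cyclic ketone to a diene.

The ketone `C[C@@H:3]1[CH:5]=[C:1](c2ccc(F)cc2)[CH2:4][C:6]1=[O:9]` is a ring of five carbons with one carbonyl group and one carbon-carbon double bond. Going round the ring from the carbonyl carbon C6, the atoms are C3, C5, C1 and C4, and then C6 again. C6 bears O9 and has two carbon neighbours, C3 and C4, joined to it by single bonds. These two neighbours differ as drawn. C3 holds the methyl group and one hydrogen, and it is the one stereocentre of the ketone. C4 is a methylene carbon with two hydrogens and no other group. C5 bears one hydrogen and is doubly bonded to C1, which holds the aryl group and no hydrogen.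

C3-C6 breaks and C4-C6 breaks, and these are the two bonds that hold C6 in the ring. C6 then stays joined to O9 alone. C6-O9 rises to a triple bond, and the small molecule `[C-:6]#[O+:9]` is drawn with a formal negative charge on C6 and a formal positive charge on O9. Within the carbon chain, C3-C5 rises to a double bond, C1-C4 rises to a double bond, and C5-C1 drops to a single bond.

The diene `[CH2:4]=[C:1](/[CH:5]=[CH:3]/C)c1ccc(F)cc1` is an open chain with no ring left apart from the aryl ring. Its C3-C5 double bond is drawn trans, C3 is no longer a stereocentre, and C4 is now a methylene end. The methyl group stays on C3 and the aryl group stays on C1 on both sides of the reaction.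

Counted from the reactant at its lowest located minimum; in this class one molecule passes through the saddle point; all at B3LYP-D3(BJ)/def2-SVP, geometries and harmonic frequencies too, as an ideal gas at 298.15 K and 1 atm.

From electronic to Gibbs free energy a barrier adds three changes: zero-point energy, thermal enthalpy, and entropy times minus the temperature.

This reaction's barrier: 53.1 kcal/mol in electronic energy, 49.9 kcal/mol in free energy; the correction is -3.2 kcal/mol.

One molecule keeps its translation and nearly all its rotation: the entropy term alone comes to -1.0 kcal/mol.

383 reactions counted for the class: a median correction of -3.0 kcal/mol, four in five between -3.6 kcal/mol and -2.4 kcal/mol; here it lies inside that range.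

Taking 3.0 kcal/mol off the electronic barrier of each of these reactions gave the one in free energy to within 0.6 kcal/mol in at least four cases in five: the margin to keep.

Here: 53.1 kcal/mol less 3.0 kcal/mol leaves 50.1 kcal/mol, against 49.9 kcal/mol computed: 0.2 kcal/mol apart, inside the margin.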